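The starting molecule `C[c:8]1[n:9][n:4](C#N)[c:2](=O)[o:5]1` is a five-membered ring. A methyl group stands on C8, and a cyano group stands on N4. C2 carries a carbonyl oxygen, the ring oxygen O5 links C2 to C8, and N9 links C8 to N4. The step as drawn runs `C[c:8]1[n:9][n:4](C#N)[c:2](=O)[o:5]1>>C[C:8]#[N+:9][N-:4]C#N.O=[C:2]=[O:5]`.

The step drawn here, read from left to right, is a loss of carbon dioxide from a 1,3,4-oxadiazol-2(3H)-one to a nitrile imine.

Two bonds break, C8-O5 and N4-C2. The methyl group stays on C8 and the cyano group stays on N4. In the drawn products, C8-N9 is a triple bond and C2-O5 is a double bond of carbon dioxide, while N9 bears a positive formal charge and N4 a negative one.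

How high does the path climb between these two ends? Does one number answer that, or do several, each correct for its own kind of energy and its own zero?

Any answer needs a convention: unless something else is named, barriers are counted from the reactant at its lowest located minimum and given in electronic energy, in the gas phase, at ωB97M-V/def2-TZVP//B3LYP-D3(BJ)/def2-SVP. On that footing, the step has a barrier of 52.7 kcal/mol at ωB97M-V/def2-TZVP//B3LYP-D3(BJ)/def2-SVP in the gas phase, in electronic energy, above the reactant at its lowest located minimum.

Next comes zero-point energy, with a barrier of 49.3 kcal/mol at ωB97M-V/def2-TZVP//B3LYP-D3(BJ)/def2-SVP in the gas phase, in electronic energy with zero-point energy, above the reactant at its lowest located minimum. The enthalpy of activation is the enthalpy of the saddle point minus that of the reactant, with zero-point and thermal energy included. For this step, the calculation finds a barrier of 50.2 kcal/mol at ωB97M-V/def2-TZVP//B3LYP-D3(BJ)/def2-SVP in the gas phase, in enthalpy, above the reactant at its lowest located minimum.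

Free energy enters in its harmonic form, at a barrier of 47.5 kcal/mol at ωB97M-V/def2-TZVP//B3LYP-D3(BJ)/def2-SVP in the gas phase, in free energy (harmonic, 1 atm), above the reactant at its lowest located minimum. The treatment of low modes is the next choice, and it brings a barrier of 48.1 kcal/mol at ωB97M-V/def2-TZVP//B3LYP-D3(BJ)/def2-SVP in the gas phase, in free energy (low modes after Grimme, 1 atm), above the reactant at its lowest located minimum. Then comes the standard state, where the harmonic treatment has a barrier of 47.5 kcal/mol at ωB97M-V/def2-TZVP//B3LYP-D3(BJ)/def2-SVP in the gas phase, in free energy (harmonic, 1 M), above the reactant at its lowest located minimum. The low-mode treatment at that standard state has a barrier of 48.1 kcal/mol at ωB97M-V/def2-TZVP//B3LYP-D3(BJ)/def2-SVP in the gas phase, in free energy (low modes after Grimme, 1 M), above the reactant at its lowest located minimum.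

Where does the count begin? The step starts from one molecule. The path has a starting point of its own, and the calculation places a barrier of 52.7 kcal/mol at ωB97M-V/def2-TZVP//B3LYP-D3(BJ)/def2-SVP in the gas phase, in electronic energy, above the minimum at the reactant end of the path.

Where does the step lead? The step has a reaction energy of 27.4 kcal/mol at B3LYP-D3(BJ)/def2-SVP in the gas phase, in electronic energy, between the minima at the two ends of the path. It also has a reaction energy of 31.7 kcal/mol at ωB97M-V/def2-TZVP//B3LYP-D3(BJ)/def2-SVP in the gas phase, in electronic energy, between the minima at the two ends of the path.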